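The bonds stay put on both sides of the step, and the end is drawn as the start is. I have compound P, `C1(N(c2c[c:3](F)[c:7](-[c:4]3[c:5](ccc[cH:6]3)[Cl:1])[cH:8]c2)CCOc2c1c(N)ncn2)=O`, and compound Q, `[c:14]1([c:12](ccc[cH:9]1)F)-[c:13]1[cH:16]c(C(F)(F)F)n[n:15]1-[c:11]1cc(CO)c(cc1)S(N)(=O)=O`. The step, each time, is a rotation about the bond between two aromatic rings, through the plane. I want the geometry and the energies from a single source. Both energies and geometries come from OrbMol v2 (a neural network potential). I begin at the axis of compound P. C4-C7 joins a chlorinated benzene ring to a fluorinated benzene ring, both six-membered. Around C4-C7 of compound P, C6 bears a hydrogen, C5 bears a chlorine, C8 bears a hydrogen and C3 bears a fluorine. Compound Q is built differently at C13-C14. There a five-membered ring with adjacent nitrogens meets a fluorinated benzene ring. Of the four atoms beside the axis of compound Q, N15 bears an aryl ring, C16 bears a hydrogen, C12 bears a fluorine and C9 bears a hydrogen. I lay the neighbours side by side. Both axes carry a fluorine and a pair of hydrogens. The remaining neighbour sets them apart: a chlorine on a benzene ring in compound P, a ring nitrogen carrying a benzene ring in compound Q.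

I follow compound P over the top. At the transition state C5 of compound P faces C8 and C6 faces C3. The twist about C4-C7 of compound P is about 60° in the form it leaves, 0° at the transition state and about 60° in the form it reaches. Where C5 of compound P passes C8, the nearest approach is Cl1···H8 at 2.23 Å. Now I follow compound Q. At the transition state N15 of compound Q faces C9 and C16 faces C12. In both passes, the fluorine meets a hydrogen and the remaining group meets the other hydrogen. At the saddle point the twist of one ring against the other of compound Q comes to 1°; it is about 55° in the form it leaves and about 55° in the form it reaches. The benzene ring on N15 hangs from C11. At the saddle point, where N15 of compound Q meets C9, C11···H9 is down to 2.30 Å. A turn about C11-N15 of compound Q comes with the motion.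

I turn to the energies. Gas-phase electronic energy is meant, measured from the starting minimum. I read a saddle point 11.2 kcal/mol above the start for compound P, and I set beside it a climb of 5.3 kcal/mol to the saddle point for compound Q. A single starting conformer stands behind each barrier. I check the ends of both steps. The end of compound P lies at 0.3 kcal/mol against the start, which counts as level. The end of compound Q lies at 0.5 kcal/mol against the start, which counts as level. The potential aims to copy ωB97M-V/def2-TZVPD. I put the pair of barriers together. The barrier of compound P is 5.9 kcal/mol higher than that of compound Q. I look away from the axis, where compound P has a fused seven-membered ring and compound Q has a trifluoromethyl group. These molecules differ in more than the groups beside the axis. I mark a last limit. A single way over the top was found per molecule, and others may exist.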